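`C[C:3](=[S:5])[O:1][c:4]1cccc(-c2ncco2)c1`

C3 carries a methyl group, is double-bonded to S5 and single-bonded to O1. O1 links it to C4, a carbon of a benzene ring, and that ring bears an oxazole ring meta to C4. The change as drawn is `C[C:3](=[S:5])[O:1][c:4]1cccc(-c2ncco2)c1>>C[C:3]([S:5][c:4]1cccc(-c2ncco2)c1)=[O:1]`.

Reading the two sides against each other, C4-S5 forms and C4-O1 breaks. O1-C3 rises to a double bond, and C3-S5 drops to a single bond. The step drawn here, read from left to right, is a 1,3 shift of an aryl group from oxygen to sulfur in O-aryl thiono compounds.

A drawing holds no energies, and a sceptic asks two things of any barrier quoted for this step. How high is the saddle point between these two structures? And what does that number become when the level of theory is changed and the structures are left alone? The saddle point and the minima on both sides were optimised at B3LYP-D3(BJ)/def2-SVP, and each further level is a single point on those geometries.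

Unless the sentence names something else, read every energy as electronic energy at B3LYP-D3(BJ)/def2-SVP in the gas phase and every barrier as measured from the reactant at its lowest located minimum. The geometry's own level returns a barrier that comes to 41.8 kcal/mol above the reactant at its lowest located minimum, in electronic energy at B3LYP-D3(BJ)/def2-SVP in the gas phase. What happens when the basis set alone is changed? The calculation then brings a barrier that comes to 41.3 kcal/mol above the reactant at its lowest located minimum, in electronic energy at B3LYP-D3(BJ)/6-31G(d)//B3LYP-D3(BJ)/def2-SVP in the gas phase. And when that basis set is kept and a new functional takes over? This step then has a barrier that comes to 47.7 kcal/mol above the reactant at its lowest located minimum, in electronic energy at M06-2X/6-31G(d)//B3LYP-D3(BJ)/def2-SVP in the gas phase. Two further levels change functional and basis set at once. The first of them yields a barrier that comes to 40.7 kcal/mol above the reactant at its lowest located minimum, in electronic energy at PBE0-D3(BJ)/def2-TZVP//B3LYP-D3(BJ)/def2-SVP in the gas phase. The second assigns the step a barrier that comes to 43.9 kcal/mol above the reactant at its lowest located minimum, in electronic energy at ωB97X-D/6-311+G(d,p)//B3LYP-D3(BJ)/def2-SVP in the gas phase.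

The barrier is one end of the question; the product against the reactant is the other. What energy separates them? The geometry's own level returns a -10.9 kcal/mol reaction energy between the reactant and the product, each at its lowest located minimum, in electronic energy at B3LYP-D3(BJ)/def2-SVP in the gas phase. With the basis set changed alone, the step has a -10.3 kcal/mol reaction energy between the reactant and the product, each at its lowest located minimum, in electronic energy at B3LYP-D3(BJ)/6-31G(d)//B3LYP-D3(BJ)/def2-SVP in the gas phase. The next level yields a -8.6 kcal/mol reaction energy between the reactant and the product, each at its lowest located minimum, in electronic energy at M06-2X/6-31G(d)//B3LYP-D3(BJ)/def2-SVP in the gas phase. Of the two remaining levels, one brings a -13.2 kcal/mol reaction energy between the reactant and the product, each at its lowest located minimum, in electronic energy at PBE0-D3(BJ)/def2-TZVP//B3LYP-D3(BJ)/def2-SVP in the gas phase. The other assigns a -12.1 kcal/mol reaction energy between the reactant and the product, each at its lowest located minimum, in electronic energy at ωB97X-D/6-311+G(d,p)//B3LYP-D3(BJ)/def2-SVP in the gas phase.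

How large, then, is each shift of the barrier against the geometry's own level? The levels come in the same order as before. Beginning with the change of basis set, from B3LYP-D3(BJ)/def2-SVP to B3LYP-D3(BJ)/6-31G(d)//B3LYP-D3(BJ)/def2-SVP the barrier, counted from the reactant at its lowest located minimum, moves by 0.5 kcal/mol: the two values count as about the same; both barriers are in electronic energy in the gas phase. Turning to the new functional on that basis set, from B3LYP-D3(BJ)/def2-SVP to M06-2X/6-31G(d)//B3LYP-D3(BJ)/def2-SVP the barrier, counted from the reactant at its lowest located minimum, rises by 5.9 kcal/mol; both barriers are in electronic energy in the gas phase. Among the levels that change both, from B3LYP-D3(BJ)/def2-SVP to PBE0-D3(BJ)/def2-TZVP//B3LYP-D3(BJ)/def2-SVP the barrier, counted from the reactant at its lowest located minimum, falls by 1.1 kcal/mol; both barriers are in electronic energy in the gas phase. For the last of them, from B3LYP-D3(BJ)/def2-SVP to ωB97X-D/6-311+G(d,p)//B3LYP-D3(BJ)/def2-SVP the barrier, counted from the reactant at its lowest located minimum, rises by 2.1 kcal/mol; both barriers are in electronic energy in the gas phase.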